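`CC/[N:1]=[C:6](\C)[N:3](C1CC1)[C:2](C)=O>>CC[N:1](/[C:6](C)=[N:3]/C1CC1)[C:2](C)=O`

`CC/[N:1]=[C:6](\C)[N:3](CC#N)[C:2](C)=O>>CC[N:1](/[C:6](C)=[N:3]/CC#N)[C:2](C)=O`

As drawn, from left to right, either reaction is a 1,3-shift of an acyl group between the two nitrogens of an amidine.

The cyclopropyl member and the cyanomethyl member share one reacting core: a central carbon, C6, that bears a methyl group and stands between two nitrogens. N1 is joined to C6 by a double bond and carries an ethyl group. N3 is joined to C6 by a single bond and carries an acetyl group, whose carbonyl carbon is C2, along with the one substituent that differs. In both reactions the new bond C2-N1 forms and the bond C2-N3 breaks, so the acetyl group ends up on N1. As drawn, N3-C6 rises to a double bond and C6-N1 drops to a single bond. The changed group is the substituent on N3: a cyclopropyl group in the cyclopropyl member, a cyanomethyl group in the cyanomethyl member. It sits directly on N3, an atom that loses its bond to C2. Each product carries the ethyl and acetyl groups on N1, and its N3 is doubly bonded to C6. In the product of the cyclopropyl member N3 bears the cyclopropyl group, and in that of the cyanomethyl member it bears the cyanomethyl group.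

All barriers here are electronic energies in the gas phase; one set of geometries, from B3LYP-D3(BJ)/def2-SVP, serves both levels; the two barriers have one kind of zero: the reactant at its lowest located minimum; at 1.0 kcal/mol or less a gap counts as too close to call.

At M06-2X/def2-TZVP the calculation gives 34.1 kcal/mol for the cyclopropyl member and 32.6 kcal/mol for the cyanomethyl member, a gap of 1.5 kcal/mol with the cyanomethyl member as the lower.

At ωB97M-V/def2-TZVP the barrier is 32.7 kcal/mol for the cyclopropyl member and 30.8 kcal/mol for the cyanomethyl member: the cyanomethyl member has the lower one, by 1.9 kcal/mol.

Between M06-2X/def2-TZVP and ωB97M-V/def2-TZVP the two barriers move by -1.4 kcal/mol (the cyclopropyl member) and -1.8 kcal/mol (the cyanomethyl member); the gap between the two, counted as the cyanomethyl member's barrier less the cyclopropyl member's, changes from -1.5 kcal/mol to -1.9 kcal/mol, by 0.4 kcal/mol.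

Among 71 counted pairs that 64 reactions of the class form, 1.8 kcal/mol is the median size of a barrier's move and 0.2 kcal/mol that of a gap's; eight of ten gaps move by 0.6 kcal/mol or less; the order that is called at M06-2X/def2-TZVP, in 47 pairs, stands at ωB97M-V/def2-TZVP in 45, is turned round in none and is too close to call in 2; the count holds this pair too.

Should a further pair of this class come up, the gap at M06-2X/def2-TZVP stands for the gap at ωB97M-V/def2-TZVP, give or take 0.6 kcal/mol in eight cases of ten; a barrier by itself moves by 1.8 kcal/mol in the median, at least twice as far as a gap (0.2 kcal/mol); these numbers are on the change of level alone, not on how true either level is.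

The gap of this pair moves by 0.4 kcal/mol, which lies within the 0.6 kcal/mol of eight in ten; the order of the two holds, with the cyanomethyl member the lower at M06-2X/def2-TZVP as at ωB97M-V/def2-TZVP.

How often such an estimate holds was counted on some computed cases of the class; for further cases it may hold less often.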